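What bonds change in the step `[H]/N=[C:7](/[CH:2]=[CH:3]\C)[N:1](C)C>>C[CH:3]([CH:2]=[C:7]=N)[N:1](C)C`, how far is its barrier corrected, and what margin belongs on a further step of its class? In the reactant, an amidine, C7 carries three groups: the dimethylamino group through N1, an imine nitrogen bearing one hydrogen, and the propenyl chain through C2. In that chain C2 holds one hydrogen and a double bond to C3, and C3 holds one hydrogen and the methyl group. A class here gathers steps in which the same bonds change; in this step a carbon-nitrogen bond forms, a carbon-nitrogen bond breaks, a carbon-carbon single bond becomes a double bond and a carbon-carbon double bond becomes a single bond; its fellow members are steps that start from one molecule, from two public data sets, recomputed here. The sorting looks at the changing bonds and at which of them share an atom, at nothing beyond in the molecule; the members hold up to 9 non-hydrogen atoms. The dimethylamino group changes its carbon, from C7 to C3: N1-C7 breaks and N1-C3 forms. C2-C3 drops to a single bond, and C7-C2 rises to a double bond. At the saddle point the reacting atoms N1, C3, C2 and C7 form a ring of four atoms. The product is a ketenimine: C7 now bears two double bonds, one to C2 and one to the imine nitrogen, while C3 bears N1, the methyl group, its hydrogen and a single bond to C2. In this class one molecule passes through the saddle point; its barriers here are measured from the minimum at the reactant end of the path, at B3LYP-D3(BJ)/def2-SVP, gas phase, on that level's own geometries and harmonic frequencies. No vibration is ever at rest; what all of them keep at absolute zero is the zero-point energy, and its change enters the barrier. In electronic energy the barrier is 59.9 kcal/mol, with zero-point energy 58.0 kcal/mol: this step's correction comes to -1.9 kcal/mol. Four in five of 165 counted steps of the class show a correction from -2.9 kcal/mol to -1.1 kcal/mol, median -1.8 kcal/mol; this step's correction lies inside that range. With only the electronic barrier of a further step in hand: take off 1.8 kcal/mol, keep 1.1 kcal/mol as margin; at least four of five counted steps lay inside. What the median correction gives here, 58.1 kcal/mol, misses the computed 58.0 kcal/mol by 0.1 kcal/mol: inside the margin.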